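`Cl[C:2]1=[CH:9]CC[CH:8]=[CH:1]1.O=[N+]([O-])[CH:7]=[CH2:3]`

The forecaster thought first of a cycloaddition in which the four diene carbons C9, C2, C1 and C8 of the chlorinated six-membered ring would add across the C7-C3 double bond of the nitroalkene. As drawn, the reaction is `Cl[C:2]1=[CH:9]CC[CH:8]=[CH:1]1.O=[N+]([O-])[CH:7]=[CH2:3]>>O=[N+]([O-])[C@H:7]1[C@H:9]2CC[C@H:8]([CH:1]=[C:2]2Cl)[CH2:3]1`. Two bonds form, C9-C7 and C8-C3. C2-C1 rises to a double bond. C9-C2 drops to a single bond, C1-C8 drops to a single bond and C7-C3 drops to a single bond. The chlorine stands on C2, next to C9, and the nitro group stands on C7. For what follows, partner A is `Cl[C:2]1=[CH:9]CC[CH:8]=[CH:1]1`, which bears C1, C2, C8 and C9, and partner B is `[CH2:3]=[CH:7][N+](=O)[O-]`, which bears C3 and C7.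

The forecaster reasoned that the nitro group would make the unsubstituted carbon C3 the most electrophilic site of partner B. The bond to C3 was therefore expected to be the tighter contact at the saddle point, and the bond to the nitro-bearing C7 was expected to stay the longer one. The forecaster judged the chlorine to be a weak substituent, so that the unevenness of the two contacts should come mainly from the nitro group. On the height of the climb, the forecaster argued that a cyclic diene should already have the arrangement needed for reaction, but that the bicyclic product skeleton and the loss of entropy on joining two molecules should keep the free-energy barrier up. On the position of the saddle point, the forecaster reasoned that one bond would be well formed and the other weakly formed, and that the ring would have begun to pucker, so that the transition state should be central.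

The located exo transition state, in which the reacting atoms form a ring of six atoms, is characterised by a single imaginary frequency of 440i cm-1, and the path has a single stage. The geometry comes before any energy. At the nitro-bearing end the optimised structure has a C9-C7 distance of 2.41 Å at the transition state. On that contact, the forecast of 2.55 Å for C9-C7 was 0.14 Å too long, which counts as a hit. At the methylene end of partner B the same structure has a C8-C3 distance of 2.16 Å. The forecast of 2.15 Å for C8-C3 was 0.01 Å too short, which counts as a hit. Both contacts end as ordinary single bonds, with a C9-C7 distance of 1.55 Å at the product end of the path and a C8-C3 distance of 1.55 Å.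

Charge passes between the two molecules on the way to this geometry. A word on definitions is needed here: the charges are IAO charges and the bond orders are of Wiberg's kind, in the IAO basis, at B3LYP-D3(BJ)/def2-SVP. By that analysis partner A has given up 0.16 e of charge at the transition state, and the orbital energies go with this direction, because the gap from the HOMO of partner A to the LUMO of partner B at B3LYP-D3(BJ)/def2-SVP, 3.3 eV, is smaller than the gap from the HOMO of partner B to the LUMO of partner A at B3LYP-D3(BJ)/def2-SVP, 7.1 eV.

Next comes the energy, for which energies are given in free energy (harmonic, 1 M) at B3LYP-D3(BJ)/def2-TZVP//B3LYP-D3(BJ)/def2-SVP in the gas phase, unless something else is named, and a barrier is counted from the separated molecules. A decomposition is available in electronic energy: the 19.8 kcal/mol of electronic energy to distort partner A, the 9.4 kcal/mol of electronic energy to distort partner B and the electronic interaction energy of -20.8 kcal/mol between them add up to the barrier of 8.4 kcal/mol in electronic energy above the separated molecules at B3LYP-D3(BJ)/def2-SVP in the gas phase. For the climb in free energy the calculation finds a barrier of 26.7 kcal/mol in free energy (harmonic, 1 M) above the separated molecules at B3LYP-D3(BJ)/def2-TZVP//B3LYP-D3(BJ)/def2-SVP in the gas phase. Regarding this height, the blind forecast of 28.0 kcal/mol for the barrier in free energy (harmonic, 1 M) above the separated molecules at B3LYP-D3(BJ)/def2-TZVP//B3LYP-D3(BJ)/def2-SVP in the gas phase was 1.3 kcal/mol too high, which counts as a hit. The product side lies at a -16.4 kcal/mol reaction energy in free energy (harmonic, 1 M) between the separate, relaxed molecules of the two sides at B3LYP-D3(BJ)/def2-TZVP//B3LYP-D3(BJ)/def2-SVP in the gas phase.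

What remains is where along the path the saddle point stands. In terms of bond order, C9-C7 has covered 27% of the way to its product bond order at the transition state, and C8-C3 has covered 40% of the way to its product bond order. Over the pair, on average the two forming bonds stand at 34% of their change in bond order, and the analysis assigns a synchronicity of 0.80 at the transition state. As to position, the blind forecast that the transition state would be central does not hold: the transition state is early. With the geometries unchanged, a better level, ωB97M-V/def2-TZVP, gives this step a reaction energy of -25.7 kcal/mol in free energy. On the same geometries ωB97M-V/def2-TZVP puts this step's barrier 3.6 kcal/mol higher than B3LYP-D3(BJ)/def2-TZVP does.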